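In `O=C(c1ccco1)[C@H]1C[C@@H:4]2[CH:6]=[CH:3][C@H:5]1[N:1]=[N:8]2>>O=C(c1ccco1)[C@H]1C[CH:4]=[CH:6][CH:3]=[CH:5]1.[N:8]#[N:1]`, C4-N8 and N1-C5 are the two bonds that have to be broken, and N8 and N1 leave as a molecule of nitrogen, in which N8-N1 rises to a triple bond. No bond has to be made between atoms that are apart in the reactant; the bonds gained lie between atoms already joined. The reactant is a ketone. One side of its carbonyl carbon carries a furan ring, attached through the ring carbon next to the furan oxygen. The other side carries a methine carbon of a carbocycle of six atoms. Going round that ring from the methine carbon, a methylene carbon comes next, then C4, C6, C3 and C5, and C5 is joined back to the methine carbon. C6 and C3 are drawn with a double bond between them. C4 and C5 each carry one hydrogen and one of the two nitrogens, N8 on C4 and N1 on C5, and these nitrogens are doubly bonded to each other. In the product, C4-C6 and C5-C3 each rise to a double bond and C3-C6 drops to a single bond, and C4 and C5 each bear one hydrogen and two ring carbons.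

A card (a summary in numbers, counted over reactions of one class) of this reaction's class rests on 49 reactions that we have computed ourselves; each is, as drawn, a retro-Diels-Alder loss of dinitrogen from the bridged adduct of an azine and an alkene or allene; they all start from the adduct of 3-methyl-1,2,4,5-tetrazine, pyridazine or a 1,2,4-triazine, and a monosubstituted alkene, an (E)-1,2-disubstituted alkene, a 1,1-disubstituted or trisubstituted alkene, or a cyclopropene; each holds 14 to 17 non-hydrogen atoms in all. The level is ωB97M-V/def2-TZVP//B3LYP-D3(BJ)/def2-SVP in the gas phase, the energies are electronic, and a barrier counts from the minimum at the reactant end of the path. The card's barriers: median 11.2 kcal/mol; eight in ten from 9.3 kcal/mol to 12.3 kcal/mol. On its own members, one left out at a time, the card's estimate errs by 1.3 kcal/mol on the mean and stays within two kcal/mol for 88% of them. The card's estimate for this reaction, made without it, comes to 11.2 kcal/mol. Calculated, this reaction's barrier is 10.2 kcal/mol. Among the card's barriers this one lies inside the span that holds eight of ten. At 1.0 kcal/mol too high, the estimate's miss is smaller than the card's mean error of 1.3 kcal/mol. The two breaking bonds go by length on the card: the shorter of each reaction with the shorter ones, the longer with the longer; at the saddle point, in eight of ten of the card's reactions one breaking bond measures between 1.77 Å and 1.82 Å (C4-N8, set beside the card's shorter ones; the two are equally long here); the card's estimate is 1.80 Å, the calculated length 1.82 Å; in eight of ten of the card's reactions the other breaking bond measures between 1.81 Å and 1.86 Å (N1-C5, set beside the card's longer ones); the card's estimate is 1.83 Å, the calculated length 1.82 Å.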